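In `CC(=O)[C:3]#[N+:9][O-:1].C[C:8]#[C:4]C1OCCO1>>CC(=O)[c:3]1[n:9][o:1][c:8](C)[c:4]1C1OCCO1` the bonds to be made are C3-C4 and O1-C8. As drawn, from left to right, this step is a 1,3-dipolar cycloaddition of a nitrile oxide to an alkyne. On one side stands `CC(=O)[C:3]#[N+:9][O-:1]`: an acetyl group on C3, C3 triple-bonded to N9, and N9 singly bonded to O1, with the formal positive charge on N9 and the formal negative charge on O1. On the other side stands `C[C:8]#[C:4]C1OCCO1`: a triple bond between C8 and C4, with a methyl group on C8 and, on C4, a dioxolane ring joined through its carbon between the two ring oxygens. C3-N9 and C4-C8 each drop to a double bond. In the new five-membered ring of the isoxazole, O1 links N9 to C8, C4 links C3 to C8, and the formal charges are gone. The acetyl group and the dioxolane ring now stand on neighbouring ring carbons, C3 and C4, and the methyl group stands on C8, the ring carbon bonded to O1. Barriers from the complex of the two partners, in electronic energy, in the gas phase, on geometries optimised at B3LYP-D3(BJ)/def2-SVP. The barrier of this step: 18.6 kcal/mol at B3LYP/def2-SVP; 16.6 kcal/mol at B3LYP-D3(BJ)/def2-SVP; the move, -2.0 kcal/mol. In its class 37 steps are computed alike, median move -1.4 kcal/mol; eight of ten are found in the span from -2.3 kcal/mol to -0.1 kcal/mol: this step lies inside that span. On a next step computed alike the B3LYP/def2-SVP barrier and the class's median together estimate the barrier that B3LYP-D3(BJ)/def2-SVP would give, allowance 1.3 kcal/mol: it held in eight of ten or more of these steps. With no median added, this step's two barriers, 18.6 kcal/mol and 16.6 kcal/mol, are 2.0 kcal/mol apart; the median puts the sum at 17.2 kcal/mol, a distance of 0.6 kcal/mol: within the allowance. The 37 steps counted include this step.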